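Bonds to track in `C1C2CC(C)(C)CC(C=2CC[C@@H]1[N:5](CCC)CCC)=O.C=C[CH2:9][Br:6]>>C(CC)[N+:5]([CH2:9]C=C)(CCC)[C@@H]1CC2CC(C)(C)CC(C=2CC1)=O.[Br-:6]`: N5-C9 forms and C9-Br6 breaks. In kind, the step is a displacement of halide from an alkyl halide by a tertiary amine. The substrate has two six-membered rings sharing a carbon-carbon double bond, with a ketone and a carbon bearing two methyl groups in one ring. The other ring carries the amine. N5 bears two propyl groups and a ring carbon. In the allyl bromide, C9 is the methylene carbon bearing Br6, next to the vinyl group. In the product, N5 has four carbon substituents and a formal positive charge, and Br6 is bromide.

Open questions for later me: how high is the barrier of this step? What happens to that number when the kind of energy changes? And which zero is it counted from?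

To pin down the terms: barriers start from the separate molecules, in gas-phase electronic energy, if nothing else is said. Behind energies and coordinates stands OrbMol v2, which is a neural network potential.

Bare electronic energy comes in here, and the saddle point has a barrier that comes to 24.1 kcal/mol in electronic energy above the separate molecules. The next kind of energy on my list needs a note on soft vibrations. In the Grimme treatment, each vibration's entropy lies between that of a harmonic oscillator and that of a free rotor, the softer the vibration the closer to the rotor, while zero-point energy and enthalpy stay harmonic. With that treatment, the same saddle point has a barrier that comes to 40.0 kcal/mol in free energy (low modes treated after Grimme, 1 atm and 298 K) above the separated molecules. The barrier from the isolated molecules grows by 15.9 kcal/mol once free energy is used instead of electronic energy. A single starting conformer underlies the barrier.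

Now the zero. Two reactants give two possible zeros, and these notes need both. The second zero gives a barrier that comes to 31.2 kcal/mol in electronic energy above the complex of the two partners. The electronic barrier is 7.1 kcal/mol higher from the two partners' complex than from the separate molecules. Back in free energy, this step has a barrier that comes to 33.8 kcal/mol in free energy above the complex of the two partners. The potential was fitted to ωB97M-V/def2-TZVPD.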